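`CN(C)C(=O)[C:4]1=[CH:2][C@@H:3]2[CH:6]=[C:9](C)[C@H:5]1[O:11][C:10]2=O`

Notes to self on the carbon dioxide loss. Start with what sits where in the reactant. C5 carries O11 of the lactone bridge, C3 carries the carbonyl carbon C10, and these two bridgeheads are joined through the C2-C4 and C6-C9 double bonds. The dimethylamide group stands on C4 and the methyl group on C9, so both groups sit on neighbours of C5. Written out, the step is `CN(C)C(=O)[C:4]1=[CH:2][C@@H:3]2[CH:6]=[C:9](C)[C@H:5]1[O:11][C:10]2=O>>CN(C)C(=O)[c:4]1[cH:5][c:9](C)[cH:6][cH:3][cH:2]1.O=[C:10]=[O:11]`.

The step drawn here, read from left to right, is a retro-Diels-Alder loss of carbon dioxide from the bicyclic adduct of a 2-pyrone and an alkyne.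

C3-C10 and C5-O11 break, C10 and O11 leave as carbon dioxide, and the remaining ring is a benzene ring bearing the methyl and dimethylamide groups. What should that cost, and what should it pay? The forecaster reasoned that the benzene ring gained should outweigh the cost of the two bonds broken. It reasoned that carbon dioxide would add to the driving force as a strongly bound molecule. Opening the cage should release further energy. On the barrier, the forecaster reasoned that the saddle point would already feel part of the new ring's stabilisation. That should bring the barrier down. The forecaster judged the carbon-oxygen bond to be the weaker of the two breaking bonds. The dimethylamide and methyl groups should stabilise the developing ring as well.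

Convention for everything below: barriers are counted from the reactant at its lowest located minimum; unless something else is named they are given in electronic energy, in the gas phase, at ωB97M-V/def2-TZVP//B3LYP-D3(BJ)/def2-SVP. The climb to the saddle point comes out as a 20.8 kcal/mol barrier in electronic energy above the reactant at its lowest located minimum at ωB97M-V/def2-TZVP//B3LYP-D3(BJ)/def2-SVP in the gas phase. The blind forecast of 28.0 kcal/mol for the barrier in electronic energy above the reactant at its lowest located minimum at ωB97M-V/def2-TZVP//B3LYP-D3(BJ)/def2-SVP in the gas phase lies 7.2 kcal/mol over the calculated value.

That is one kind of energy, and the same saddle point can be quoted in others. Zero-point energy comes in first, giving a 19.0 kcal/mol barrier in electronic energy with zero-point energy above the reactant at its lowest located minimum at ωB97M-V/def2-TZVP//B3LYP-D3(BJ)/def2-SVP in the gas phase. Enthalpy comes next, with a 19.1 kcal/mol barrier in enthalpy above the reactant at its lowest located minimum at ωB97M-V/def2-TZVP//B3LYP-D3(BJ)/def2-SVP in the gas phase. Free energy with harmonic modes brings an 18.9 kcal/mol barrier in free energy (harmonic, 1 atm) above the reactant at its lowest located minimum at ωB97M-V/def2-TZVP//B3LYP-D3(BJ)/def2-SVP in the gas phase. Going from electronic energy to free energy (harmonic, 1 atm) at B3LYP-D3(BJ)/def2-SVP in the gas phase lowers the barrier, counted from the reactant at its lowest located minimum, by 1.9 kcal/mol. Low modes treated after Grimme leave an 18.8 kcal/mol barrier in free energy (low modes after Grimme, 1 atm) above the reactant at its lowest located minimum at ωB97M-V/def2-TZVP//B3LYP-D3(BJ)/def2-SVP in the gas phase.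

For a dissolved species, the standard state of a free energy is the concentration at which that species is taken to be present when its free energy is quoted. Switching to a concentration standard state gives an 18.9 kcal/mol barrier in free energy (harmonic, 1 M) above the reactant at its lowest located minimum at ωB97M-V/def2-TZVP//B3LYP-D3(BJ)/def2-SVP in the gas phase. The low-mode route ends on an 18.8 kcal/mol barrier in free energy (low modes after Grimme, 1 M) above the reactant at its lowest located minimum at ωB97M-V/def2-TZVP//B3LYP-D3(BJ)/def2-SVP in the gas phase.

Now the zero of the count, in electronic energy again. The reactant end of the path is a minimum of its own, a starting point apart from the lowest minimum. The saddle point then has a 19.7 kcal/mol barrier in electronic energy above the minimum at the reactant end of the path at ωB97M-V/def2-TZVP//B3LYP-D3(BJ)/def2-SVP in the gas phase.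

Last, where the step leads. The path ends with a reaction energy of -45.3 kcal/mol in electronic energy between the minima at the two ends of the path at ωB97M-V/def2-TZVP//B3LYP-D3(BJ)/def2-SVP in the gas phase. A second figure is a reaction energy of -50.5 kcal/mol in electronic energy between the minima at the two ends of the path at B3LYP-D3(BJ)/def2-SVP in the gas phase. The relaxed products give a reaction energy of -40.4 kcal/mol in electronic energy between the separate, relaxed molecules of the two sides at ωB97M-V/def2-TZVP//B3LYP-D3(BJ)/def2-SVP in the gas phase. The blind forecast of -60.0 kcal/mol for the reaction energy in electronic energy between the separate, relaxed molecules of the two sides at ωB97M-V/def2-TZVP//B3LYP-D3(BJ)/def2-SVP in the gas phase lies 19.6 kcal/mol under the calculated value.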